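The reactant `C[c:5]1[cH:3][c:1]([OH:2])[n:4][nH:9]1` is a five-membered ring of three carbons and two adjacent nitrogens. C1 carries the hydroxyl group through O2 and is bonded to N4 and to C3. N4 is joined to N9, which bears a hydrogen, and N9 is bonded to C5, the carbon that holds the methyl group. In the product `C[C:5](=[NH:9])[CH:3]=[C:1]=[N:4][OH:2]` the ring is gone. The drawn structures require three changes among the heavy atoms: C1-O2 breaks, N4-N9 breaks, and O2-N4 forms, so the hydroxyl group moves from the carbon to the neighbouring nitrogen and keeps its hydrogen. What remains is an open chain with cumulated double bonds across C3, C1 and N4 and an imine at C5, where the methyl group still sits.

From the structures alone the forecaster expected a costly step. The forecaster reasoned that the stabilization of the ring would be lost and that N4-N9 would have to be cleaved with no assistance from a leaving group. It reasoned that the migrating oxygen would have to pass through a poorly stabilized bridged arrangement over C1 and N4. The forecaster held that the methyl group would be a spectator and that no proton shuttle could ease the cost, since the hydroxyl hydrogen should stay on O2. The forecaster judged that the open-chain product should lie above the reactant in energy, so the transition state was expected to be late. The motion was expected to be staged through one transition state. The forecaster pictured that C1-O2 would lengthen first while the ring opened, and that O2-N4 would close only once the oxygen had detached and swung over.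

Two conventions are needed for the walk along the path. For the energies, the level is B3LYP-D3(BJ)/def2-SVP in the gas phase and the energies are given in electronic energy, unless something else is named; a barrier is counted from the minimum at the reactant end of the path. For the bonds, by bond order is meant the Wiberg bond order in the IAO basis, by charge the IAO charge.

The place to look at the start is the link between the two nitrogens, beside the two bonds of the oxygen. The calculation gives that at 26% of the stretch of the path in which the bonds change the electronic energy at B3LYP-D3(BJ)/def2-SVP in the gas phase is 88.0 kcal/mol above the minimum at the reactant end of the path, with O2-N4 at 2.16 Å (bond order 0.14), C1-O2 at 1.39 Å (0.97), N4-N9 at 2.35 Å (0.62). On the sequence of ring opening and oxygen transfer, along the path O2-N4 lags behind N4-N9, and along the path C1-O2 lags behind N4-N9. The guess that C1-O2 would lengthen together with the opening of the ring therefore does not hold.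

With the two nitrogens apart, attention turns to O2 and its two partners, C1 and N4. Where does the top of the path lie? According to the calculation, at 82% of the stretch of the path in which the bonds change the electronic energy at B3LYP-D3(BJ)/def2-SVP in the gas phase is 114.7 kcal/mol above the minimum at the reactant end of the path, with O2-N4 at 1.60 Å (bond order 0.79), C1-O2 at 1.66 Å (0.56), N4-N9 at 3.37 Å (0.04). On the position of this point: the blind forecast that the transition state would be late holds: judged by how far the bond changes have come, the transition state is late. On the form of the path: the forecast that the path would run in two stages holds: the path runs in two stages through a single transition state, with no minimum between them. On the two bonds of the oxygen: the forecast that C1-O2 would change before O2-N4 along the path has the numbers leaning against it: they put O2-N4 ahead at the transition state, though not by enough on every measure for a firm call.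

The height of the climb remains. The calculation gives a barrier of 114.7 kcal/mol in electronic energy above the minimum at the reactant end of the path at B3LYP-D3(BJ)/def2-SVP in the gas phase. A single-point evaluation on the same geometries gives a barrier of 110.7 kcal/mol in electronic energy above the minimum at the reactant end of the path at ωB97M-V/def2-TZVP//B3LYP-D3(BJ)/def2-SVP in the gas phase. On the height of the barrier: the blind forecast of 80.0 kcal/mol for the barrier in electronic energy above the minimum at the reactant end of the path at B3LYP-D3(BJ)/def2-SVP in the gas phase came out 34.7 kcal/mol too low.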